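`c1ccc([N+:4](=[CH2:9])[O-:3])cc1.CC[C:7]#[CH:1]>>CC[C:7]1=[CH:1][O:3][N:4](c2ccccc2)[CH2:9]1`

`COC(=O)C[N+:4](=[CH2:9])[O-:3].CC[C:7]#[CH:1]>>CC[C:7]1=[CH:1][O:3][N:4](CC(=O)OC)[CH2:9]1`

As drawn, from left to right, either reaction is a 1,3-dipolar cycloaddition of a nitrone to an alkyne.

Same in both reactions: the alkyne and the nitrone core. The alkyne is a terminal one, with a hydrogen on C1 and an ethyl group on C7. In the nitrone, a methylene end, C9, is double-bonded to N4, which carries the formal positive charge, and N4 is bonded to O3, which carries the formal negative charge. Two bonds form, the same pair in the phenyl member and the (methoxycarbonyl)methyl member: C9-C7 forms and O3-C1 forms. The methylene end goes to the carbon with the ethyl group, and the oxygen goes to the terminal carbon. No bond breaks as drawn: C9-N4 drops to a single bond, and C7-C1 goes from triple to double. The one group that changes sits on N4: a phenyl ring in the phenyl member, a methylene carrying a methyl ester in the (methoxycarbonyl)methyl member. N4 takes neither new bond, but it is an atom of the C9-N4 bond, and it is directly bonded to O3 and C9, the two nitrone atoms that do. Each product is a five-membered ring of O3, N4, C9, C7 and C1, with a double bond between C7 and C1, the ethyl group on C7 and the varied group on N4.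

A gap is called only where it is larger than 1.0 kcal/mol; the barriers are given in electronic energy, all of them at B3LYP-D3(BJ)/def2-SVP; the two barriers have the same kind of zero: the separated molecules; each structure is the one optimised in the gas phase, with the solvent model added by a single-point calculation.

In the gas phase the calculation gives 6.9 kcal/mol for the phenyl member and 6.5 kcal/mol for the (methoxycarbonyl)methyl member: 0.4 kcal/mol apart, and so too close to call.

In a conductor-like polarizable continuum model of acetonitrile one finds a barrier of 9.6 kcal/mol for the phenyl member and of 11.1 kcal/mol for the (methoxycarbonyl)methyl member, a gap of 1.5 kcal/mol with the phenyl member as the lower.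

The change from the gas phase to the conductor-like model of acetonitrile moves the phenyl member's barrier by +2.7 kcal/mol and the (methoxycarbonyl)methyl member's by +4.6 kcal/mol; taken as the (methoxycarbonyl)methyl member's barrier less the phenyl member's, the gap is -0.4 kcal/mol in the gas phase and +1.5 kcal/mol in the conductor-like model of acetonitrile, a move of 1.9 kcal/mol.

Taking the counted pairs of the class together, 438 pairs of 420 reactions, by size, the median move is 4.0 kcal/mol for a barrier and 0.4 kcal/mol for a gap, and eight gaps of ten move by 0.9 kcal/mol or less; of the 285 pairs whose gap is called in the gas phase, the order in the conductor-like model of acetonitrile is the same in 244, the reverse in 2 and too close to call in 39; the class's count takes in this pair too.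

For a further pair of this class, the gap in the gas phase carries over to the conductor-like model of acetonitrile as it is, within 0.9 kcal/mol in eight cases of ten; a barrier by itself moves by 4.0 kcal/mol in the median, at least twice as far as a gap (0.4 kcal/mol); what is counted is what the change of medium does to a pair's gap, not the error of the continuum model.

This pair's gap moves by 1.9 kcal/mol, beyond the allowance of 0.9 kcal/mol; the order of the two is too close to call in the gas phase and called in the conductor-like model of acetonitrile, with the phenyl member the lower.

How often such an estimate holds was counted on some computed cases of the class; for further cases it may hold less often.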